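Let us look at what sits on the reacting atoms in the step on the board: `[n:10]1[n:5][c:3](-c2ccc(cc2)C(Nc2nc(ns2)-c2ccc(cc2)Cl)=O)[n:9][n:1][c:4]1C.[C@@H]12[CH:2]=[CH:11][C@H](CC2)C1>>C[C@@:4]12[N:10]=[N:5][C@@:3](c3ccc(C(=O)Nc4snc(n4)-c4ccc(cc4)Cl)cc3)([C@H:2]3[C@@H:11]1[C@@H]1CC[C@H]3C1)[N:9]=[N:1]2`. The substrate has a six-membered ring of two carbons and four nitrogens. In that ring, C4 carries a methyl group and lies between N1 and N10. C3 carries a benzene ring and lies between N5 and N9, and that benzene ring bears an amide group on its opposite side. In the norbornene, C2 and C11 each carry one hydrogen and are joined by the double bond.

This is a cycloaddition of an alkene to a tetrazine, as far as the bicycle that still holds nitrogen.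

What has to change? Two bonds form, C3-C2 and C4-C11. C2-C11 drops to a single bond. In the product, N10-N5 and N9-N1 are drawn as double bonds, and C3 and C4 each carry four single bonds.

Before any numbers, we can hear what a forecaster made of this. The forecaster was given the structures, the bonds that change, the method and the questions, but no number. The forecaster expected norbornene to react through an early transition state, with little distortion and long forming bonds. The forecaster reasoned that the aryl group on C3 would have to twist and would hinder approach more than the methyl group on C4. It reasoned that C4-C11 should therefore be slightly shorter than C3-C2. On the barrier, the forecaster argued that electronic energy would carry no thermal or entropic penalty. It expected attraction between the partners to offset much of the distortion cost and the barrier to be positive. Behind structures and energies stands OrbMol v2, which is a neural network potential. The potential was trained to match ωB97M-V with def2-TZVPD. A small network taught on like steps at the potential's target DFT level corrected geometries and energies alike.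

Now to the transition state, where we find C3-C2 at 2.20 Å and C4-C11 at 2.14 Å at the saddle. The guess of 2.27 Å for C3-C2 ended up 0.07 Å too long. The guess of 2.21 Å for C4-C11 lay 0.07 Å too long. For comparison, the product has C3-C2 of length 1.56 Å at the product end and C4-C11 at 1.55 Å in the path's last minimum.

How far have the bonds changed at the saddle point? A word on the numbers we use here: Wiberg bond orders and charges come from GFN2-xTB. For the forming bonds we read C3-C2 with a bond order of 0.27 in the transition state and C4-C11 with a bond order of 0.30. The alkene bond shows C2-C11 with a bond order of 1.51. Around C3 we have N5-C3 with a bond order of 1.22 and C3-N9 with a bond order of 1.25. Around C4 we have C4-N10 with a bond order of 1.22 and C4-N1 with a bond order of 1.25. The two nitrogen pairs show N10-N5 with a bond order of 1.56 and N9-N1 with a bond order of 1.52.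

Which partner gives electrons? The norbornene has given up electron density at the saddle point, and the substrate has taken up electron density at the saddle point.

How high is the climb? Note that the measure is gas-phase electronic energy, from the separated molecules. For this step we have a barrier that comes to 7.9 kcal/mol. The blind guess of 7.0 kcal/mol for the barrier turned out 0.9 kcal/mol too low. Where does the step come out? The calculation puts it at an energy of reaction of -29.3 kcal/mol between the separate, relaxed molecules of the two sides. The path was followed from a single initial conformer.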